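Which bonds are made and broken in the step `C/[N:2]=[C:4](\C)[O:8][C:5](=O)CC#N>>C[N:2]([C:4](C)=[O:8])[C:5](=O)CC#N`, and what stands at the reacting atoms on each side?

The step drawn here, read from left to right, is a Mumm rearrangement.

N2-C5 has to be made and O8-C5 has to be broken. On the left stands one open-chain molecule, an imidate whose oxygen O8 carries a cyanoacetyl group. N2 bears a methyl group and is double-bonded to C4. C4 bears a second methyl group and is singly bonded to O8, and O8 is singly bonded to C5. C5 is the carbonyl carbon of the cyanoacetyl group, with its own carbonyl oxygen and a methylene group that ends in the cyano group. On the right stands an open-chain imide, an isomer of the reactant. C5 passes from O8 to N2, and N2-C5 is the new bond. C4-O8 rises to a double bond and C4-N2 drops to a single bond. N2 has three single bonds on this side: to its methyl group, to C4 and to C5. C4 is the carbonyl carbon of an acetyl group, with O8 as its carbonyl oxygen. Neither side carries a formal charge.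

The two levels differ in how the energy is computed, not in the structures: the geometries are those of B3LYP-D3(BJ)/def2-SVP; reaction energies are differences between the reactant and the product, each at its lowest located minimum; the comparison is of electronic energies in the gas phase. This step's reaction energy reads -18.4 kcal/mol at B3LYP-D3(BJ)/def2-SVP and -16.9 kcal/mol at B3LYP-D3(BJ)/def2-TZVP: a shift of +1.5 kcal/mol. Among the 147 steps counted for this class, the median shift is +2.1 kcal/mol, with eight of ten between +1.2 kcal/mol and +2.8 kcal/mol; this step, one of those counted, lies inside that span. For a further step in this class, add 2.1 kcal/mol to its reaction energy at B3LYP-D3(BJ)/def2-SVP to estimate the one at B3LYP-D3(BJ)/def2-TZVP, allowing 0.9 kcal/mol, as far as that span reaches from the median; that margin is on the change of level alone. Applied to this step, the rule turns -18.4 kcal/mol into -16.3 kcal/mol (plus 2.1 kcal/mol); at B3LYP-D3(BJ)/def2-TZVP the calculation gives -16.9 kcal/mol, 0.6 kcal/mol away, inside the margin.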